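The two reactants are `C=C[C:9]#[N+:5][O-:3]` and `CO/[CH:1]=[CH:6]/C#N`. In the nitrile oxide, C9 carries a vinyl group and is joined through N5, which bears the formal positive charge, to O3, which bears the negative one. In the alkene, C1 carries a methoxy group and C6 a cyano group, and the two groups stand on opposite sides of the double bond. The product `C=C[C:9]1=[N:5][O:3][C@@H:1](OC)[C@@H:6]1C#N` shows where the ends meet: C9-C6 forms and O3-C1 forms, so the oxygen end is joined to the carbon with the methoxy group and the carbon end to the carbon with the cyano group. In the same step C9-N5 drops to a double bond and C6-C1 drops to a single bond. At the saddle point the reacting atoms form a ring of five atoms.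

The structures show which bonds change; they give no height for the climb. How high is the barrier, and how does the number differ once the level of theory is exchanged on the same set of optimised structures? A convention comes before any number: what follows is electronic energy at B3LYP-D3(BJ)/def2-SVP in the gas phase wherever nothing else is named, with each barrier counted from the separated molecules. At the geometry's own level, the cycloaddition has an 8.1 kcal/mol barrier in electronic energy above the separated molecules at B3LYP-D3(BJ)/def2-SVP in the gas phase. The ring closure comes with a -38.8 kcal/mol reaction energy in electronic energy between the separate, relaxed molecules of the two sides at B3LYP-D3(BJ)/def2-SVP in the gas phase.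

The other levels are single points on these structures, taken here one name after another. The nearest in name yields a 13.9 kcal/mol barrier in electronic energy above the separated molecules at B3LYP/6-31G(d)//B3LYP-D3(BJ)/def2-SVP in the gas phase. Against the starting value, going from B3LYP-D3(BJ)/def2-SVP to B3LYP/6-31G(d)//B3LYP-D3(BJ)/def2-SVP, in electronic energy in the gas phase, raises the barrier, counted from the separated molecules, by 5.7 kcal/mol. With the same basis set and another functional, the calculation finds an 11.9 kcal/mol barrier in electronic energy above the separated molecules at M06-2X/6-31G(d)//B3LYP-D3(BJ)/def2-SVP in the gas phase. Here going from B3LYP-D3(BJ)/def2-SVP to M06-2X/6-31G(d)//B3LYP-D3(BJ)/def2-SVP, in electronic energy in the gas phase, raises the barrier, counted from the separated molecules, by 3.8 kcal/mol. What does the range-separated level with the geometry's own basis set say? Its result is a 12.1 kcal/mol barrier in electronic energy above the separated molecules at ωB97X-D/def2-SVP//B3LYP-D3(BJ)/def2-SVP in the gas phase, and going from B3LYP-D3(BJ)/def2-SVP to ωB97X-D/def2-SVP//B3LYP-D3(BJ)/def2-SVP, in electronic energy in the gas phase, raises the barrier, counted from the separated molecules, by 4.0 kcal/mol. The remaining level has a 10.7 kcal/mol barrier in electronic energy above the separated molecules at PBE0-D3(BJ)/def2-TZVP//B3LYP-D3(BJ)/def2-SVP in the gas phase. For this level, going from B3LYP-D3(BJ)/def2-SVP to PBE0-D3(BJ)/def2-TZVP//B3LYP-D3(BJ)/def2-SVP, in electronic energy in the gas phase, raises the barrier, counted from the separated molecules, by 2.6 kcal/mol. Outside that comparison, ωB97M-V/def2-TZVP, which benchmarks usually find more accurate, gives this step a reaction energy of -47.5 kcal/mol on the same geometries. ωB97M-V/def2-TZVP also gives this step a barrier of 12.2 kcal/mol, though it may overshoot there.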